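Look at what sits on the reacting atoms. In `CO[C:2]1=[CH:7]CCC1=O` the ring double bond runs between C2 and C7, and its two ends carry different groups. C2 bears a methoxy group, and its other ring neighbour is the ketone carbon, so the carbonyl group stands directly next to this alkene carbon. C7 bears one hydrogen, and its ring neighbour is a methylene carbon. The ring has five atoms: C2, C7, two methylene carbons and the ketone carbon. The other partner is `[CH2:3]=[O+:6][O-:4]`. C3 is a methylene end with two hydrogens, bonded to O6. O6 is the middle oxygen and has the formal plus charge, and O4 is the terminal oxygen and has the formal minus charge. The whole change as drawn is `[CH2:3]=[O+:6][O-:4].CO[C:2]1=[CH:7]CCC1=O>>CO[C@@:2]12C(=O)CC[C@@H:7]1[O:4][O:6][CH2:3]2`. As drawn, from left to right, this step is a 1,3-dipolar cycloaddition of a carbonyl oxide to an alkene.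

Now follow the labelled atoms. The methylene end of the carbonyl oxide goes to the carbon with the methoxy group, and C3-C2 forms. The terminal oxygen goes to the carbon with the hydrogen, and O4-C7 forms. C3-O6 drops to a single bond, and C2-C7 drops to a single bond. The two oxygens stay bonded to each other throughout, and the formal charges on O6 and O4 are absent from the product, `CO[C@@:2]12C(=O)CC[C@@H:7]1[O:4][O:6][CH2:3]2`. There C3, C2, C7, O4 and O6 make up a new five-membered ring, which holds an oxygen-oxygen single bond and shares the C2-C7 bond with the old ring. C2 now carries four groups with no hydrogen among them: the methoxy oxygen, the ketone carbon, C7 and C3. C7 keeps its hydrogen and holds O4, C2 and its ring methylene carbon. The ketone stays where it was, directly beside C2, and the product is drawn as a single stereoisomer with both C2 and C7 defined. The transition state of this step has the endo shape.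

At B3LYP-D3(BJ)/def2-SVP in the gas phase: electronic energies, counted from the complex of the two partners; a bond's progress is the share made of its change in Wiberg bond order between the path's two ends. 2.2 kcal/mol is the barrier, -49.0 kcal/mol the reaction energy. The saddle point has C3-C2 at 2.45 Å (bond order 0.18) and O4-C7 at 2.20 Å (bond order 0.26). There the two forming bonds have come 21% of their way on the mean; in its class, 97 steps computed alike, the median is 21% and eight of ten lie between 17% and 27%: this step lies inside that span. Of these steps the half with a reaction energy of -52.6 kcal/mol or under has its saddle points at a median of 20%, the other half at 25%: in this class the bonds have come less far at the saddle points of the more downhill steps; this step is of the less downhill half. Its class beside two others computed alike, in the order of their median reaction energies; each gives that median and the median of how far the bonds have come at the saddle points: this step's own class, 97 steps: -52.6 kcal/mol, 21%; 76 steps of the kind a ring closure of an alpha-diazoimine to a 1,2,3-triazole: -20.9 kcal/mol, 20%; 85 steps of the kind a retro-Diels-Alder loss of carbon dioxide from the bicyclic adduct of a 2-pyrone and an alkene: -8.5 kcal/mol, 55%. Within 6 points of the median of this step's class: there lie eight of ten or more of its steps, and so much a next step of the class has to allow for; less far the more downhill that next step is.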